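In `C[C@@H:5](O)C[C:4](N)=[O:3]>>C[C@@:5]1(O)C[C@@:4]1(N)[OH:3]` the bonds to be made are C5-C4 and O3-H5, the bond to be broken is C5-H5, and C4-O3 drops to a single bond. Its class: steps of two public data sets, computed anew, in which bonds between the same elements form, break and change their order in the same pattern.

The reactant `C[C@@H:5](O)C[C:4](N)=[O:3]` is a neutral primary amide on a chain of four carbon atoms, and it also carries a secondary alcohol. C4 is the carbonyl carbon of the amide: it bears the amino group, the doubly bonded O3 and an unlabelled methylene carbon. That methylene carbon links C4 to C5, and in the reactant it is the one atom between them. C5 bears the hydroxyl group, a methyl group and H5, and the drawing gives it a defined configuration. The nitrogen, the hydroxyl oxygen on C5 and the methyl carbon carry no reaction label, and each stays on the carbon that bears it in the reactant.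

This is an isomerisation of one molecule: nothing joins it and nothing leaves it. H5 passes from carbon to oxygen, from C5 to O3, while the carbon skeleton gains a bond between C5 and C4.

The product `C[C@@:5]1(O)C[C@@:4]1(N)[OH:3]` is a cyclopropane, and its ring of three carbon atoms is closed by the new C5-C4 bond. C5 now has the ring bonds in place of H5, and C4 bears the amino group and a new hydroxyl group made up of O3 and the former H5. The drawing gives C4 a defined configuration too. At the saddle point the reacting atoms C5, C4, O3 and H5 form a ring of four atoms.

On geometries from B3LYP-D3(BJ)/def2-SVP throughout: electronic energies in the gas phase, with barriers from the minimum at the reactant end of the path. Between B3LYP/def2-SVP and B3LYP-D3(BJ)/def2-SVP this step's barrier moves by -0.1 kcal/mol: from 85.6 kcal/mol to 85.5 kcal/mol. Of its class 95 steps are computed alike: for them that move has a median of -0.5 kcal/mol, and eight of ten lie between -1.4 kcal/mol and 0.0 kcal/mol: this step lies inside that span. Between B3LYP/def2-SVP and B3LYP-D3(BJ)/def2-SVP the class's median move is small, -0.5 kcal/mol: on a next step of this class computed alike it is the allowance that counts: 0.9 kcal/mol around the barrier at B3LYP/def2-SVP with the median added, as in eight of ten or more of these steps. This step's own sum, 85.1 kcal/mol, misses its barrier at B3LYP-D3(BJ)/def2-SVP by 0.4 kcal/mol: within the allowance; with nothing added the two barriers lie 0.1 kcal/mol apart; this step is itself among the 95 steps counted.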